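On the alkyne `[CH:6]#[C:1]CF`, a fluoromethyl group sits on the internal carbon C1 and a single hydrogen on the terminal carbon C6; on `Cl[B:7](Cl)[Cl:5]`, three chlorine atoms sit on boron B7, one of them labelled Cl5. The reaction as drawn is `FC[C:1]#[CH:6].Cl[B:7](Cl)[Cl:5]>>FC/[C:1](=[CH:6]/[Cl:5])[B:7](Cl)Cl`. The step drawn here, read from left to right, is a haloboration of an alkyne, boron and the halogen adding to one side over four centres. C1-B7 forms between the internal carbon and boron, and C6-Cl5 forms at the terminal carbon. B7-Cl5 breaks: Cl5 passes from boron to C6. The triple bond C1-C6 becomes a double bond. The product `FC/[C:1](=[CH:6]/[Cl:5])[B:7](Cl)Cl` is drawn with Cl5 and B7 on the same side of that double bond, and the fluoromethyl group opposite Cl5. Boron has three neighbours in both structures: three chlorine atoms on the left, C1 and two chlorine atoms on the right. The zero of every barrier is the separated molecules; no structure was relaxed in a solvent model: each such model acts on the gas-phase geometries as they are; all barriers rest on electronic energies from B3LYP-D3(BJ)/def2-SVP. This step's barrier stands at 12.6 kcal/mol in the gas phase and at 11.4 kcal/mol in a conductor-like polarizable continuum model of toluene; the shift with the change of medium is -1.2 kcal/mol. In the class as counted, 87 steps, the same change of medium shifts the barrier by -1.9 kcal/mol in the median, and by -3.0 kcal/mol to -0.9 kcal/mol in eight of ten; this step is one of the counted; it lies within that span. With a further step of the class in view, the barrier in the gas phase less 1.9 kcal/mol serves as the estimate of the one in the conductor-like model of toluene; the margin on that is 1.1 kcal/mol, the farthest that the span runs from its median; the margin speaks of the shift alone and leaves open whether the continuum model is right; with 1.1 kcal/mol of margin on 1.9 kcal/mol, eight cases of ten share the sign of the shift, while its size runs from -3.0 kcal/mol to -0.9 kcal/mol: which way is settled, how far is not. This step's barrier by the rule is 12.6 kcal/mol less 1.9 kcal/mol, which is 10.7 kcal/mol, beside 11.4 kcal/mol computed in the conductor-like model of toluene, a distance of 0.7 kcal/mol, inside the margin; had nothing been taken off, 1.2 kcal/mol would lie between the two.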